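`CCc1cc(N2C[C@@H](CNC(C)=O)OC2=O)ccc1[C:8](C)=[O:2].[MnH:3]<-1<-2(<-[C-]#[O+])(<-[C-]#[O+])<-[P:6](C(C)C)(C(C)C)CC[NH:1]1CC[P:7]2(C(C)C)C(C)C`

Mn3 stays bonded to N1, P6 and P7 on both sides of the step, and the aryl ring keeps its ethyl group and its oxazolidinone ring with the acetamidomethyl side chain. The step joins a manganese hydride complex and an aryl methyl ketone: `CCc1cc(N2C[C@@H](CNC(C)=O)OC2=O)ccc1[C:8](C)=[O:2].[MnH:3]<-1<-2(<-[C-]#[O+])(<-[C-]#[O+])<-[P:6](C(C)C)(C(C)C)CC[NH:1]1CC[P:7]2(C(C)C)C(C)C>>CCc1cc(N2C[C@@H](CNC(C)=O)OC2=O)ccc1[C@@H:8](C)[O-:2].[Mn+:3]<-1<-2(<-[C-]#[O+])(<-[NH:1](CC[P:7]1(C(C)C)C(C)C)CC[P:6]2(C(C)C)C(C)C)<-[C-]#[O+]`. What happens here is the shift of a hydride from a pincer complex of manganese to a carbonyl group, as far as the ion pair. The ligands on Mn3 at the start include two carbon monoxide ligands and an amine pincer with two diisopropylphosphino arms, and H3 sits on Mn3 as the hydride. OrbMol v2 (a neural network potential) provided both geometries and energies. C8 is the carbonyl carbon of the acetyl group on the aryl ring, and O2 is its oxygen. The two molecules lie together as one complex at the start. This is one step of the cycle, from a complex taken as formed. By the drawing, C8-H3 forms, and Mn3-H3 breaks. In the drawing of the end, C8 carries the methyl group, the aryl ring, O2 and the former H3, with O2 as an alkoxide and Mn3 as a cation. H1 stays on N1, and at the end it holds O2 in an ion pair, and its own move was not followed. The complex was computed as a singlet at all three points.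

The forecaster had the drawing, the kind of step, the method and a note on the starting form, and no number. The forecaster judged H3 reasonably hydridic, as the hydride sat opposite a strongly accepting position and was pushed by the electron-rich amine and phosphine donors, with the carbon monoxide ligands tempering that push. It reasoned that H1 on N1 could hold O2 as the carbonyl polarised, and it took this bifunctional hydrogen bond as the main stabilisation of both the saddle point and the end, given that the gas phase offers nothing else to support separated charges. It regarded the aryl methyl ketone as only mildly electrophilic, and it expected the neighbouring ethyl group to twist the carbonyl out of the ring plane, which would cost conjugation and activate it slightly while crowding the approach of C8 to the bulky isopropyl groups. It judged that these effects roughly cancelled, leaving a modest barrier. It pictured the end as a contact ion pair, a cation with an open site and an alkoxide held by H1, and it reasoned that creating charges in the gas phase was uphill, though tight electrostatic attraction and a strong hydrogen bond would recover most of the cost and leave the end only a little below the saddle point. It concluded that an uphill step called for a somewhat late saddle point, with Mn3-H3 clearly stretched and C8-H3 well advanced in forming.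

OrbMol v2 imitates ωB97M-V/def2-TZVPD; a small network trained at this level on similar steps corrected the electronic energies. Zero-point energy is missing from the electronic energies, while a hydrogen moves in this step. The zero is the starting form, in gas-phase electronic energy. The path passes through a saddle point 13.0 kcal/mol above the start. The start is one located arrangement of the partners, in one conformer, which need not be the lowest. For the barrier the guess, 13.0 kcal/mol, equals what was computed. The second minimum sits 10.0 kcal/mol above the first. The guess of 7.0 kcal/mol for the end minus the start proved 3.0 kcal/mol too low. The end keeps a return barrier of 3.0 kcal/mol. At the end H3 still bridges to Mn3, though the drawing shows no bond. O2···H1 reads 1.90 Å at the saddle, and N1-H1 is 1.03 Å in the transition structure. O2-C8 is 1.26 Å at the saddle. At the transition state Mn3-N1 is 2.13 Å. Mn3-P6 stands at 2.29 Å in the transition structure, and Mn3-P7 stands at 2.33 Å in the transition structure. Bond lengths at the start and the end are left out, as too few were checked. C8-H3 is 1.60 Å at the transition state, and at the saddle point Mn3-H3 measures 1.74 Å. The forecast of 1.55 Å for C8-H3 in the transition structure proved 0.05 Å too short, and the guess of 1.77 Å for Mn3-H3 in the transition state lay 0.03 Å too long.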